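`c1cc([C@H:6]([CH:8]=[CH2:4])[S:7][C:9]#[N:5])co1`

Nothing here is taken on trust, and the drawing comes first: one bond has to be made, N5-C4, and one has to be broken, S7-C6. The step as drawn is `c1cc([C@H:6]([CH:8]=[CH2:4])[S:7][C:9]#[N:5])co1>>c1cc(/[CH:6]=[CH:8]/[CH2:4][N:5]=[C:9]=[S:7])co1`. Read the labels one at a time. In the reactant, C6 carries a hydrogen, the furan ring, S7 and C8; C8 is doubly bonded to the terminal carbon C4; S7 is joined to C9, and C9 is triply bonded to N5. In the product, C4 is a methylene carbon joined to N5, N5 is doubly bonded to C9, C9 is doubly bonded to S7, and C6 is doubly bonded to C8, with the furan ring still on C6. The drawing also changes the bonds in between: C6-C8 rises to a double bond, C8-C4 drops to a single bond, C9-S7 rises to a double bond, and N5-C9 goes from triple to double. As drawn, from left to right, this step is a [3,3]-sigmatropic rearrangement of an allylic cyanate or thiocyanate to an isocyanate or isothiocyanate. The reacting atoms form a ring of six atoms at the transition state. A drawing gives atoms and bonds; heights and sequence have to come from the calculation.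

For every figure that comes, energies are given in electronic energy at B3LYP-D3(BJ)/def2-SVP in the gas phase and a barrier is counted from the minimum at the reactant end of the path, unless something else is named. Bonds get figures too: bond orders are Wiberg bond orders in the IAO basis.

What do N5-C4 and S7-C6 show at the start of the stretch? The point at 2% of the stretch of the path in which the bonds change has an electronic energy at B3LYP-D3(BJ)/def2-SVP in the gas phase of 3.8 kcal/mol above the minimum at the reactant end of the path, with 2.95 Å for N5-C4 (bond order 0.02), 2.03 Å for S7-C6 (0.78).

What does it cost to make N5-C4 and break S7-C6? The calculation gives a barrier of 11.4 kcal/mol above the minimum at the reactant end of the path, in electronic energy at B3LYP-D3(BJ)/def2-SVP in the gas phase. For the same two bonds, a second method gives a barrier of 21.8 kcal/mol above the minimum at the reactant end of the path, in electronic energy at ωB97M-V/def2-TZVP//B3LYP-D3(BJ)/def2-SVP in the gas phase.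

Where, on the way to N5-C4, does the transition state lie? The transition state is reached at 50% of the stretch of the path in which the bonds change. And how far have N5-C4 and S7-C6 come there? Judged by how far the bond changes have come at the transition state, 47% on average (under 40% early, over 60% late), the transition state is central; the per cent of the stretch says where it lies on the way, which is another measure.

Do S7-C6 and N5-C4 change together, or one after the other? Along the path N5-C4 lags behind S7-C6. Where on the stretch does each of the two reach the middle of its change? S7-C6 has made half of its change by 32% of the stretch of the path in which the bonds change, and N5-C4 has made half of its change by 66% of that stretch.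

Look again at N5-C4 and S7-C6: what do they show at the close of the stretch? The point at 99% of the stretch of the path in which the bonds change has an electronic energy at B3LYP-D3(BJ)/def2-SVP in the gas phase of 6.9 kcal/mol below the minimum at the reactant end of the path, with 1.50 Å for N5-C4 (bond order 0.90), 3.16 Å for S7-C6 (0.02).

The point at 99% of that stretch is not the path's end: its energy stands 9.8 kcal/mol above the minimum at the product end of the path. The step as a whole has a reaction energy that comes to -16.7 kcal/mol between the minima at the two ends of the path, in electronic energy at B3LYP-D3(BJ)/def2-SVP in the gas phase. This step's reaction energy is better taken from ωB97M-V/def2-TZVP, which on the same geometries gives -7.8 kcal/mol.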